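Of the bonds to be made and broken in `C[C@@H:8]1[CH:5]=[C:9](c2ccccc2F)[CH2:7][C:2]1=[O:1]>>C/[CH:8]=[CH:5]/[C:9](c1ccccc1F)=[CH2:7].[C-:2]#[O+:1]`, C8-C2 and C7-C2 break, and no new bond forms between atoms that were apart. The reactant is a five-membered ring of C2, C7, C9, C5 and C8. C2 is the ketone carbon and carries O1, C8 carries the methyl group, and C9 carries the fluorophenyl group. The ring double bond joins C5 and C9. With both ring bonds to C2 broken, C2 and O1 leave as carbon monoxide, and C2-O1 rises to a triple bond. The four remaining ring carbons stay as an open chain: C8-C5 rises to a double bond, C9-C7 rises to a double bond, and C5-C9 drops to a single bond. C7 ends as a methylene end, and the fluorophenyl group stays on C9.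

The step drawn here, read from left to right, is a cheletropic loss of carbon monoxide from a cyclic ketone to a diene.

The saddle point and the minima on both sides were optimised at B3LYP-D3(BJ)/def2-SVP in the gas phase, and each other level is a single point on those structures. How high is the barrier at each level, and what separates the ketone from its two products? Where a number enters, unless something else is named, an energy here is an electronic energy at B3LYP-D3(BJ)/def2-SVP in the gas phase, and a barrier is counted from the reactant at its lowest located minimum.

The optimised saddle point carries a barrier in electronic energy above the reactant at its lowest located minimum at B3LYP-D3(BJ)/def2-SVP in the gas phase that comes to 53.9 kcal/mol. A single point on the same structures yields a barrier in electronic energy above the reactant at its lowest located minimum at B3LYP-D3(BJ)/def2-TZVP//B3LYP-D3(BJ)/def2-SVP in the gas phase that comes to 49.8 kcal/mol. A further single point, with another functional and another basis set, yields a barrier in electronic energy above the reactant at its lowest located minimum at M06-2X/6-311+G(d,p)//B3LYP-D3(BJ)/def2-SVP in the gas phase that comes to 53.5 kcal/mol.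

Now the reaction energies. The geometry's own level yields a reaction energy in electronic energy between the separate, relaxed molecules of the two sides at B3LYP-D3(BJ)/def2-SVP in the gas phase that comes to 30.8 kcal/mol. The first single point on the same minima yields a reaction energy in electronic energy between the separate, relaxed molecules of the two sides at B3LYP-D3(BJ)/def2-TZVP//B3LYP-D3(BJ)/def2-SVP in the gas phase that comes to 23.7 kcal/mol. The second single point yields a reaction energy in electronic energy between the separate, relaxed molecules of the two sides at M06-2X/6-311+G(d,p)//B3LYP-D3(BJ)/def2-SVP in the gas phase that comes to 24.6 kcal/mol.

What remains is the shift of each barrier against the geometry's own level. In electronic energy in the gas phase, the change from B3LYP-D3(BJ)/def2-SVP to B3LYP-D3(BJ)/def2-TZVP//B3LYP-D3(BJ)/def2-SVP lowers the barrier, counted from the reactant at its lowest located minimum, by 4.1 kcal/mol. In electronic energy in the gas phase, the change from B3LYP-D3(BJ)/def2-SVP to M06-2X/6-311+G(d,p)//B3LYP-D3(BJ)/def2-SVP moves the barrier, counted from the reactant at its lowest located minimum, by 0.4 kcal/mol, which counts as about the same.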